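What does the transition state of `C[C:4](C)=[S+:9][O-:2].FC(F)(F)[C:7]1=[CH:6]CCC1>>C[C:4]1(C)[S:9][O:2][C@:7]2(C(F)(F)F)CCC[C@H:6]12` look like, and how high is its barrier?

At first sight the forecaster reasoned that C4 would be the nucleophilic end of the dipole and that O2 would be the weaker terminus. As drawn, from left to right, this step is a 1,3-dipolar cycloaddition of a sulfine (a thiocarbonyl oxide) to an alkene. The ring that holds the reacting double bond sits under the dipole's middle atom, and the group on that ring's reacting carbon points away from that atom. To keep the names straight, partner A is `C[C:4](C)=[S+:9][O-:2]`, which bears O2, C4 and S9, and partner B is `FC(F)(F)[C:7]1=[CH:6]CCC1`, which bears C6 and C7.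

Let us read the drawing together before anything else. C4 carries two methyl groups and is double-bonded to S9, and S9 carries O2. C7 and C6 share the double bond of the alkene. The trifluoromethyl group stands on C7, while C6 carries a hydrogen. The ring of partner B has five carbon atoms. In the drawn product, C4-C6 and O2-C7 are new bonds. C6-C7 drops to a single bond, and so does C4-S9. A new ring runs through C4, S9, O2, C7 and C6.

Here is how the forecaster went on. The forecaster reasoned that the trifluoromethyl group would make the alkene electron-poor. It reasoned that C6 should be the more exposed and more electrophilic site, so C4-C6 should lead and O2-C7 should still be long. The forecaster argued that the groups at both ends should push the barrier up, while the electron-poor alkene and the nucleophilic C4 should help. It concluded that two new bonds at the cost of one pi bond and the dipole should give a central transition state. It guessed one figure for the barrier above the complex and one length for each forming bond.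

Now to the calculation, one quantity at a time. We begin with the energy, the quantity you asked about. What follows is enthalpy at ωB97M-V/def2-TZVP on geometries from B3LYP-D3(BJ)/def2-SVP in the gas phase wherever nothing else is named, with each barrier counted from the complex of the two partners. The step as drawn has a reaction energy in enthalpy between the minima at the two ends of the path at ωB97M-V/def2-TZVP//B3LYP-D3(BJ)/def2-SVP in the gas phase that comes to -24.7 kcal/mol. For the climb to the transition state the calculation gives a 28.4 kcal/mol barrier in enthalpy above the complex of the two partners at ωB97M-V/def2-TZVP//B3LYP-D3(BJ)/def2-SVP in the gas phase. The blind forecast of 22.0 kcal/mol for the barrier in enthalpy above the complex of the two partners at ωB97M-V/def2-TZVP//B3LYP-D3(BJ)/def2-SVP in the gas phase came out 6.4 kcal/mol too low.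

Next come the two forming bonds, one at a time. For the carbon-carbon bond, the optimised structure has C4-C6 at 2.25 Å at the transition state. The forecast of 2.20 Å for C4-C6 came out 0.05 Å too short, which counts as a hit. The carbon-oxygen bond stands in the same structure with O2-C7 at 2.14 Å. The forecast of 2.55 Å for O2-C7 came out 0.41 Å too long. The finished ring holds C4-C6 at 1.56 Å at the product end of the path and O2-C7 at 1.42 Å.

What do the atoms do as they cross the saddle point? The calculation finds a single imaginary frequency of 423i cm-1. Within that motion, C4-C6 makes up 60% of the stretching of the two forming bonds in the imaginary mode, and O2-C7 makes up 40% of the stretching of the two forming bonds in the imaginary mode. Along the path the bonds change in one stage.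

A word on the frontier orbitals of the two partners is in place here. For this pair, the gap from the HOMO of partner A to the LUMO of partner B at B3LYP-D3(BJ)/def2-SVP, 6.0 eV, is larger than the gap from the HOMO of partner B to the LUMO of partner A at B3LYP-D3(BJ)/def2-SVP, 5.5 eV.

Last comes the look of the transition state, your other question. The charges are IAO charges and the bond orders are of Wiberg's kind, in the IAO basis, at B3LYP-D3(BJ)/def2-SVP. The saddle point shows C4-C6 with a bond order of 0.38 at the transition state and O2-C7 with a bond order of 0.31. Beside them stand C4-S9 with a bond order of 1.25, C6-C7 with a bond order of 1.45 and S9-O2 with a bond order of 1.13. Put as progress, C4-C6 has covered 39% of the way to its product bond order, and O2-C7 has covered 32% of the way to its product bond order. On average the two forming bonds stand at 36% of their change in bond order. The calculation adds a synchronicity of 0.91 at the transition state. The blind forecast that the transition state would be central does not hold: this is an early transition state.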